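In `FC(F)(F)c1cccc([C@@H:1]2[CH:9]=[C:2](C(F)(F)F)[O:4]2)c1>>FC(F)(F)c1cccc(/[CH:1]=[CH:9]/[C:2](C(F)(F)F)=[O:4])c1`, the reacting atoms form a small ring in which O4 links C1 to C2. C1 bears a hydrogen and a benzene ring with a trifluoromethyl group in the meta position. C2 bears a trifluoromethyl group of its own, and C9, between C1 and C2, bears a hydrogen. Comparing the two sides, O4-C1 breaks, O4-C2 rises to a double bond, C9-C1 rises to a double bond and C2-C9 drops to a single bond. The step drawn here, read from left to right, is a four-electron ring opening of a 2H-oxete.

How high is the barrier to this opening? What becomes of that figure when the kind of energy changes, when the level changes and when a continuum medium surrounds the molecule? And what energy separates the two ends of the path?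

The level is ωB97M-V/def2-TZVP//B3LYP-D3(BJ)/def2-SVP in the gas phase and the energies are given in electronic energy, unless something else is named; a barrier is counted from the reactant at its lowest located minimum. The calculation places the opening behind a 20.5 kcal/mol barrier at ωB97M-V/def2-TZVP//B3LYP-D3(BJ)/def2-SVP in the gas phase, in electronic energy, above the reactant at its lowest located minimum. Zero-point energy comes next, and with it the step shows a 19.2 kcal/mol barrier at ωB97M-V/def2-TZVP//B3LYP-D3(BJ)/def2-SVP in the gas phase, in electronic energy with zero-point energy, above the reactant at its lowest located minimum. The enthalpy of activation is the difference in enthalpy between the saddle point and the reactant, with the zero-point and thermal contributions included. In enthalpy, the opening has a 19.1 kcal/mol barrier at ωB97M-V/def2-TZVP//B3LYP-D3(BJ)/def2-SVP in the gas phase, in enthalpy, above the reactant at its lowest located minimum. The harmonic free energy brings a 19.6 kcal/mol barrier at ωB97M-V/def2-TZVP//B3LYP-D3(BJ)/def2-SVP in the gas phase, in free energy (harmonic, 1 atm), above the reactant at its lowest located minimum. The treatment of the low modes after Grimme brings a 19.3 kcal/mol barrier at ωB97M-V/def2-TZVP//B3LYP-D3(BJ)/def2-SVP in the gas phase, in free energy (low modes after Grimme, 1 atm), above the reactant at its lowest located minimum. A change of standard state yields a 19.6 kcal/mol barrier at ωB97M-V/def2-TZVP//B3LYP-D3(BJ)/def2-SVP in the gas phase, in free energy (harmonic, 1 M), above the reactant at its lowest located minimum and, with the low modes treated after Grimme, a 19.3 kcal/mol barrier at ωB97M-V/def2-TZVP//B3LYP-D3(BJ)/def2-SVP in the gas phase, in free energy (low modes after Grimme, 1 M), above the reactant at its lowest located minimum.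

The geometries now stay fixed, and the method for the energy varies. On the geometries optimised at B3LYP-D3(BJ)/def2-SVP, the saddle point's and those of the minima on both sides, the barrier in electronic energy above the reactant at its lowest located minimum in the gas phase comes to 16.4 kcal/mol at B3LYP-D3(BJ)/def2-SVP, 15.4 kcal/mol at B3LYP/6-31G(d), 15.4 kcal/mol at B3LYP-D3(BJ)/6-31G(d), 22.1 kcal/mol at ωB97X-D/def2-SVP and 20.5 kcal/mol at ωB97M-V/def2-TZVP. Set against the geometry's own level, the three remaining comparisons run as follows. First, going from B3LYP-D3(BJ)/def2-SVP to B3LYP/6-31G(d)//B3LYP-D3(BJ)/def2-SVP, in electronic energy in the gas phase, moves the barrier, counted from the reactant at its lowest located minimum, by 1.0 kcal/mol, which counts as about the same. Second, going from B3LYP-D3(BJ)/def2-SVP to B3LYP-D3(BJ)/6-31G(d)//B3LYP-D3(BJ)/def2-SVP, in electronic energy in the gas phase, moves the barrier, counted from the reactant at its lowest located minimum, by 1.0 kcal/mol, which counts as about the same. Third, going from B3LYP-D3(BJ)/def2-SVP to ωB97X-D/def2-SVP//B3LYP-D3(BJ)/def2-SVP, in electronic energy in the gas phase, raises the barrier, counted from the reactant at its lowest located minimum, by 5.7 kcal/mol.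

Continuum media come last, with two solvents and two models of each. For the first solvent, the barrier, counted from the reactant at its lowest located minimum, falls by 2.3 kcal/mol on the way from the gas phase into a conductor-like polarizable continuum model of acetonitrile, at B3LYP-D3(BJ)/def2-SVP, in electronic energy, and the barrier, counted from the reactant at its lowest located minimum, falls by 2.2 kcal/mol on the way from the gas phase into the SMD (solvation model based on density) continuum model of acetonitrile, at B3LYP-D3(BJ)/def2-SVP, in electronic energy. For the second, the barrier, counted from the reactant at its lowest located minimum, falls by 1.2 kcal/mol on the way from the gas phase into a conductor-like polarizable continuum model of toluene, at B3LYP-D3(BJ)/def2-SVP, in electronic energy, and the barrier, counted from the reactant at its lowest located minimum, falls by 1.2 kcal/mol on the way from the gas phase into the SMD (solvation model based on density) continuum model of toluene, at B3LYP-D3(BJ)/def2-SVP, in electronic energy.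

The opening carries a -26.8 kcal/mol reaction energy at ωB97M-V/def2-TZVP//B3LYP-D3(BJ)/def2-SVP in the gas phase, in electronic energy, between the minima at the two ends of the path. The same path shows a -32.5 kcal/mol reaction energy at B3LYP-D3(BJ)/def2-SVP in the gas phase, in electronic energy, between the minima at the two ends of the path.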